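Read off the drawing, the reactant `C=[C:8]=[N:4]/[N:6]=[N:3]/O` is an open chain. C8 is the middle carbon of a cumulated unit: on one side it carries a terminal methylene group by a double bond, on the other it is doubly bonded to N4. N4 is singly bonded to N6, N6 is doubly bonded to N3, and N3 bears the hydroxyl group. In the product `C=[C:8]1[N:4]=[N:6][N:3]1O` the same four atoms make up a four-membered ring, with the methylene group left outside the ring on C8 and the hydroxyl group still on N3. The whole step is `C=[C:8]=[N:4]/[N:6]=[N:3]/O>>C=[C:8]1[N:4]=[N:6][N:3]1O`.

Four bonds are involved. N3-C8 forms and closes the ring. N4-C8 drops to a single bond. N6-N4 rises to a double bond. N3-N6 drops to a single bond. The reacting atoms form a ring of four atoms at the transition state.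

What would one expect from these structures alone? The forecaster pictured a lone pair on N3 reaching across to C8 while the double bonds of the chain shift. It reasoned that such an attack needs no twisting of the chain ends, and it thought that this should keep the barrier down. Against this, the forecaster argued that the small ring with its three nitrogens should be costly, and that the cumulated system of the chain would be given up. The forecaster concluded that the step should be uphill, and it inferred that the transition state would therefore be late. The forecaster reasoned that a single new bond with a continuous electronic shift should give a path in one stage. The barrier was guessed by weighing the easy attack against the expected cost of the ring.

Now the calculation, followed from the reactant end of the path. Two conventions come in here: what follows is electronic energy at B3LYP-D3(BJ)/def2-SVP in the gas phase wherever nothing else is named, with each barrier counted from the minimum at the reactant end of the path, and by bond order is meant the Wiberg bond order in the IAO basis, by charge the IAO charge.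

The thing to watch in the molecule is the gap between N3 and C8. On the way up, at 27% of the stretch of the path in which the bonds change the electronic energy at B3LYP-D3(BJ)/def2-SVP in the gas phase is 28.2 kcal/mol above the minimum at the reactant end of the path, with N3-C8 at 2.02 Å (bond order 0.30). Where on this stretch does the top lie? In the calculation, the transition state lies at 47% of the stretch of the path in which the bonds change. The new bond can be placed on the same scale: N3-C8 reaches half of its change at 48% of that stretch. On the position of the saddle point, the blind forecast that the transition state would be late does not hold: judged by how far the bond changes have come, the transition state is central.

The height at the top comes out as a barrier of 31.8 kcal/mol in electronic energy above the minimum at the reactant end of the path at B3LYP-D3(BJ)/def2-SVP in the gas phase. A single-point energy on the same geometry gives a barrier of 32.5 kcal/mol in electronic energy above the minimum at the reactant end of the path at ωB97M-V/def2-TZVP//B3LYP-D3(BJ)/def2-SVP in the gas phase. The blind forecast of 28.0 kcal/mol for the barrier in electronic energy above the minimum at the reactant end of the path at B3LYP-D3(BJ)/def2-SVP in the gas phase lies 3.8 kcal/mol under the calculated value.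

Beyond the top, the ring bond between N3 and C8 is again the thing to look at, now close to the product end: at 98% of the stretch of the path in which the bonds change the electronic energy at B3LYP-D3(BJ)/def2-SVP in the gas phase is 18.4 kcal/mol above the minimum at the reactant end of the path, with N3-C8 at 1.50 Å (bond order 0.95). As to the course of the path as a whole, the blind forecast that the path would run in one stage holds: along the path the bonds change in one stage.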